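`CC(C)C/[CH:8]=[CH:4]\[O:9][CH2:2][CH:1]=[CH2:6]`

The bond C8-C6 forms and the bond O9-C2 breaks, and in the same step C4-O9 rises to a double bond, C2-C1 rises to a double bond, C8-C4 drops to a single bond and C1-C6 drops to a single bond. The reactant, `CC(C)C/[CH:8]=[CH:4]\[O:9][CH2:2][CH:1]=[CH2:6]`, is an open-chain ether with O9 at its centre. On one side, O9 is bonded to the methylene carbon C2, which leads through C1 to the terminal methylene carbon C6, and C1 and C6 share the carbon-carbon double bond of this three-carbon arm. On the other side, O9 is bonded to C4, and C4 is doubly bonded to C8. C4 and C8 each carry one hydrogen. C8 also carries an isobutyl group, which stands cis to O9 across the double bond. The three-carbon arm bears hydrogens alone, two on C2, one on C1 and two on C6. The reacting atoms C8, C4, O9, C2, C1 and C6 form a ring of six atoms at the transition state, and this ring is a boat. The product, `CC(C)C[C@H:8]([CH2:6][CH:1]=[CH2:2])[CH:4]=[O:9]`, is an isomer of the reactant and contains an aldehyde group, with O9 as its oxygen and C4 as its carbon; C4 keeps its hydrogen. C8 is a stereocentre as drawn and bears four different groups: its hydrogen, the isobutyl group, the aldehyde carbon C4 and the methylene carbon C6. From C6 the chain runs on through C1 and ends at C2, now a terminal methylene carbon. The three-carbon arm has thus moved from O9 to C8, attached through the opposite end, and the isobutyl group stays on C8.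

A card of this reaction's class is counted over 53 reactions that we have computed ourselves, each with a path that joins its two ends; each is, as drawn, a Claisen-type [3,3]-sigmatropic rearrangement of an allyl vinyl or allyl aryl ether, sulfide or amine; all of them are computed here along the path that passes through a boat-shaped saddle point, start from a 1-substituted allyl vinyl ether, and vary in the (Z) group on the end carbon of the vinyl part. The level is ωB97M-V/def2-TZVP//B3LYP-D3(BJ)/def2-SVP in the gas phase, the energies are electronic, and a barrier counts from the minimum at the reactant end of the path. The card's barriers have a median of 32.7 kcal/mol; eight of ten lie between 32.0 kcal/mol and 36.2 kcal/mol. As an estimate for a member left out, the median of the others has a mean absolute error of 1.3 kcal/mol; for 81% of the members it lies within two kcal/mol. For this reaction the estimate, the median of the other members, is 32.7 kcal/mol. The calculation gives a barrier of 37.0 kcal/mol. This barrier lies over the upper end of the span in which eight of ten of the card's barriers lie. The estimate is 4.3 kcal/mol too low; this miss is larger than the card's mean error, 1.3 kcal/mol. At the saddle point, C8-C6 measures 2.45 Å to 2.57 Å in eight of ten of the card's reactions, 2.51 Å by the card's estimate and 2.50 Å in the calculation; O9-C2 measures 2.02 Å to 2.11 Å in eight of ten of the card's reactions, 2.08 Å by the card's estimate and 2.03 Å in the calculation. By how far its bonds have changed, this is a central transition state.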